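What comes to mind on seeing `O=C(C[C@@H]1[N:5]([C@@H](CC1)c1onc(c1)C)C)OC.C=C[CH2:8][Br:6]>>C=C[CH2:8][N@+:5]1(C)[C@@H](CC(=O)OC)CC[C@H]1c1cc(C)no1.[Br-:6]`? The forecaster reasoned at once that the lone pair on N5 should attack C8 from the back and push bromide out in a single displacement. What happens here is a halide displacement at carbon by a tertiary amine. The two reactants are the substrate, whose ring holds N5, and the allyl bromide, whose C8 bears Br6. In the product, N5 is bonded to C8 and bromide stands alone as an ion.

How high should this climb be? The forecaster reasoned that two neutral molecules turning into an ion pair should pay for the separation of charge, and that only the attraction within the pair would offset the cost. The forecaster expected the vinyl group beside C8 to ease the attack, and it thought bromide a good leaving group. It argued that the two substituted ring carbons and the methyl group around N5 would make the attack harder. The isoxazole ring on the neighbouring carbon was thought to weaken N5 slightly as a donor.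

And the bond lengths? The forecaster expected C8-Br6 to be strongly stretched at the saddle point. It expected N5-C8 to stay clearly longer than in the product, and it reasoned that the groups around N5 would hold the incoming carbon off.

Now to the calculation. The structures and energies were produced by OrbMol v2, which is a neural network potential. Gas-phase free energy (low modes treated after Grimme, 1 atm and 298 K) is meant, counted from the two partners' complex, except where stated.

How high is the barrier, then? This step faces a barrier that comes to 26.3 kcal/mol. The blind guess of 22.0 kcal/mol for the barrier came out 4.3 kcal/mol too low. The path was traced from one initial conformer.

What does the transition state look like? Across the reacting carbon, the computation shows N5-C8-Br6 at 165° at the saddle. GFN2-xTB supplied both the charges and the Wiberg bond orders. The saddle point carries an N5-C8 bond order of 0.36 at the transition state and a C8-Br6 bond order of 0.44. As for the two partners, the substrate has given up charge at the transition state, and the allyl bromide has taken up charge at the saddle point.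

Now the lengths, beginning with the bond that breaks. In the reactant you find C8-Br6 measuring 1.96 Å in the path's first minimum, and the saddle point has C8-Br6 of length 2.56 Å at the transition state. The guess of 2.50 Å for C8-Br6 was 0.06 Å too short.

Turn to the bond that forms. The product has N5-C8 of length 1.52 Å at the product end of the path, and the saddle point has N5-C8 of length 1.97 Å at the transition state. The forecast of 2.12 Å for N5-C8 came out 0.15 Å too long. The potential approximates ωB97M-V in def2-TZVPD.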